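Notes for later on this step. Start with what is drawn. The ring `C[c:7]1[n:6][cH:1][cH:8][n:5][n:3]1` has six atoms. A methyl group sits on C7, and C7 stands between N3 and N6. C8 bears one hydrogen and stands between N5 and C1. The alkene `O=C[CH:9]=[CH2:11]` has an aldehyde group on C9, and C11 is a methylene end. The whole step as drawn: `C[c:7]1[n:6][cH:1][cH:8][n:5][n:3]1.O=C[CH:9]=[CH2:11]>>C[C@@:7]12[N:6]=[CH:1][C@@H:8]([N:5]=[N:3]1)[CH2:11][C@@H:9]2C=O`. The step drawn here, read from left to right, is a Diels-Alder reaction of an azine with an alkene.

Two bonds form, C7-C9 and C8-C11. C9-C11 drops to a single bond. N3-N5 rises to a double bond, and so does N6-C1. In the drawn adduct C7 and C8 are linked by three bridges: N3-N5, N6-C1 and C9-C11.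

Next, what a forecaster would guess from these structures alone. The forecaster judged the electron-poor ring and the aldehyde-bearing alkene to be a mismatched pairing. The forecaster reasoned that this mismatch and the aromatic ring given up would push the barrier up. The forecaster reasoned that the unsubstituted pair C8 and C11 should bond before the substituted pair C7 and C9. The forecaster argued that the same two costs should put the transition state late. The forecaster concluded that the step would run in one stage with no intermediate.

Now the path itself. Barriers are counted from the complex of the two partners; unless something else is named they are given in electronic energy, in the gas phase, at B3LYP-D3(BJ)/def2-SVP. Also, the bond orders are of Wiberg's kind, in the IAO basis.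

Next look at C7-C9 and C8-C11. 50% into the stretch of the path in which the bonds change, the electronic energy at B3LYP-D3(BJ)/def2-SVP in the gas phase stands at 22.1 kcal/mol above the complex of the two partners; C7-C9 is 2.28 Å long (bond order 0.30), C8-C11 is 2.00 Å long (0.46). Where does the transition state lie? The transition state lies at 51% of the stretch of the path in which the bonds change. On its position, the blind forecast that the transition state would be late does not hold: the two forming bonds have made 43% of their change in bond order at the transition state, on average: by that measure (under 40% early, over 60% late) it is central; where it lies on the way, in per cent of the stretch, is another measure.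

How high is the barrier? The calculation gives a 23.5 kcal/mol barrier in electronic energy above the complex of the two partners at ωB97M-V/def2-TZVP//B3LYP-D3(BJ)/def2-SVP in the gas phase. Alongside it stands a 22.2 kcal/mol barrier in electronic energy above the complex of the two partners at B3LYP-D3(BJ)/def2-SVP in the gas phase. The blind forecast of 28.0 kcal/mol for the barrier in electronic energy above the complex of the two partners at B3LYP-D3(BJ)/def2-SVP in the gas phase lies 5.8 kcal/mol over the calculated value.

And do C7-C9 and C8-C11 change together or one after the other? The blind forecast that C8-C11 would change before C7-C9 along the path has the numbers leaning in its favour: they put C8-C11 ahead, though not by enough on every measure for a firm call. The forecast that the path would run in one stage holds: along the path the bonds change in one stage.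

Then C7-C9 and C8-C11 once more. 96% into the stretch of the path in which the bonds change, the electronic energy at B3LYP-D3(BJ)/def2-SVP in the gas phase stands at 2.1 kcal/mol above the complex of the two partners; C7-C9 is 1.77 Å long (bond order 0.80), C8-C11 is 1.59 Å long (0.92). At 96% of that stretch the path is not yet at its end: the energy there lies 5.6 kcal/mol above the minimum at the product end of the path. Overall the calculation gives a -3.5 kcal/mol reaction energy in electronic energy between the minima at the two ends of the path at B3LYP-D3(BJ)/def2-SVP in the gas phase. For steps of this kind the more reliable ωB97M-V/def2-TZVP puts the reaction energy about 6 kcal/mol lower than B3LYP-D3(BJ)/def2-SVP does, which would make it about -10 kcal/mol for this step.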